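Study notes on a single step, so I can redo the reasoning from scratch later: `O=[C:5]1[CH:9]=[C:1](c2ccc(C(F)(F)F)cc2)[C@H:3]1Cl>>O=[C:5]=[CH:9]/[C:1](c1ccc(C(F)(F)F)cc1)=[CH:3]/Cl`.

The forecaster thought the single bond C5-C3 would stretch and break while the ring double bond moved over. The step drawn here, read from left to right, is an electrocyclic ring opening of a cyclobutenone to a vinylketene.

Before going on, I should read off the drawing. The reactant has a four-membered ring. Its ring atoms are C5, C9, C1 and C3. C5 carries the ketone oxygen, C3 carries the chlorine and one hydrogen, C9 carries one hydrogen, and C1 carries the aryl ring with the trifluoromethyl group on it. C3 is the one stereocentre drawn. On the product side, the ring is gone and an open chain runs from the oxygen through C5, C9 and C1 to C3, with the chlorine at the far end. So C5-C3 breaks, C5-C9 rises to a double bond, C1-C3 rises to a double bond, and C9-C1 drops to a single bond.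

Now the rest of the forecast, which used nothing but these structures. The forecaster reasoned that the chlorine would swing outward as C3 moved away from C5. It argued that the chlorine would then feed lone-pair density into the p orbital developing on C3, and that this should lower the barrier. The aryl ring was expected to act only indirectly, since C1 lay off the breaking bond. The forecaster judged that conjugation from that ring would give mild help to the product side and less to the saddle point. The forecaster assumed that the opening would release energy, and it reasoned that this should pull the saddle point somewhat toward the reactant. It also reasoned that the bond would still have to stretch past its normal length before the moving electrons could take over. The forecaster concluded with a figure for the barrier, a figure for the C5-C3 distance at the saddle point, and a central transition state.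

Now the calculation. The path has a single stage.

Geometry comes first, with the breaking bond at both points. The optimised structures have a C5-C3 distance of 1.57 Å at the reactant end of the path and a C5-C3 distance of 2.11 Å at the transition state. The forecast of 2.10 Å for C5-C3 came out 0.01 Å too short, which counts as a hit.

Next, energies. For these, energies are given in electronic energy with zero-point energy at ωB97M-V/def2-TZVP//B3LYP-D3(BJ)/def2-SVP in the gas phase, unless something else is named, and a barrier is counted from the minimum at the reactant end of the path.

Two solvent checks are worth keeping in these notes, one for each solvent. Going from the gas phase to a conductor-like polarizable continuum model of toluene at B3LYP-D3(BJ)/def2-SVP, in electronic energy, raises the barrier, counted from the reactant at its lowest located minimum, by 1.2 kcal/mol. Going from the gas phase to a conductor-like polarizable continuum model of acetonitrile at B3LYP-D3(BJ)/def2-SVP, in electronic energy, raises the barrier, counted from the reactant at its lowest located minimum, by 2.2 kcal/mol.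

Then the height of the climb itself, across the methods. On the geometries optimised at B3LYP-D3(BJ)/def2-SVP, the saddle point's and those of the minima on both sides, the barrier in electronic energy with zero-point energy above the minimum at the reactant end of the path in the gas phase comes to 21.5 kcal/mol at B3LYP-D3(BJ)/def2-SVP, 21.9 kcal/mol at B3LYP-D3(BJ)/6-31G(d), 25.0 kcal/mol at M06-2X/6-31G(d), 24.8 kcal/mol at ωB97X-D/def2-TZVP and 24.3 kcal/mol at ωB97M-V/def2-TZVP. The blind forecast of 27.0 kcal/mol for the barrier in electronic energy with zero-point energy above the minimum at the reactant end of the path at ωB97M-V/def2-TZVP//B3LYP-D3(BJ)/def2-SVP in the gas phase came out 2.7 kcal/mol too high.

The last question is what the electrons are doing at the saddle point. Bond orders are Wiberg bond orders in the IAO basis and charges are IAO charges, at B3LYP-D3(BJ)/def2-SVP.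

Charges at the two ends of the breaking bond come first. The calculation places 0.37 e on C5 at the reactant end of the path and 0.40 e on C5 at the transition state. On the other end, it places -0.15 e on C3 at the reactant end of the path and -0.24 e on C3 at the transition state.

Bond orders come next, starting with the bond that breaks. The saddle point shows a bond order of 0.40 for C5-C3, and C5-C3 has made 59% of its change in bond order. The other three bonds on the list stand at a bond order of 1.35 for C5-C9, a bond order of 1.29 for C1-C3 and a bond order of 1.34 for C9-C1.

As for where the saddle point lies along the path, the blind forecast that the transition state would be central holds: this is a central transition state.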